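`C[C:5]1=[CH:9][CH2:6][S:10](=O)(=O)[CH2:8][CH:2]=[C:3]1c1ccc(F)cc1>>C/[C:5]([CH:9]=[CH2:6])=[C:3](\c1ccc(F)cc1)[CH:2]=[CH2:8].O=[S:10]=O`

`C[C:5]1=[CH:9][CH2:6][S:10](=O)(=O)[CH2:8][CH:2]=[C:3]1c1ccccc1Cl>>C/[C:5]([CH:9]=[CH2:6])=[C:3](\c1ccccc1Cl)[CH:2]=[CH2:8].O=[S:10]=O`

The pair shown is made of two reactions of a single class: each time, from left to right as drawn, a cheletropic loss of sulfur dioxide from a 2,7-dihydrothiepine 1,1-dioxide to a hexa-1,3,5-triene whose middle double bond is cis along the chain.

Same in both reactions: the left-hand side is one molecule, a seven-membered ring that runs C5, C9, C6, S10, C8, C2, C3 and closes back on C5. Its double bonds lie between C5 and C9 and between C2 and C3; S10 carries two oxygens and C5 carries a methyl group. The right-hand side is two molecules: sulfur dioxide, which holds S10, and an open chain of six carbons in the order C6, C9, C5, C3, C2, C8, with the methyl group still on C5.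

What's gone: C6-S10 and C8-S10 both break, and that opens the ring. Note for later: no two atoms are joined on the right-hand side that were unjoined on the left-hand side. The changes inside the carbon skeleton are all changes of bond type. C6-C9, C5-C3 and C2-C8 each rise to a double bond, while C9-C5 and C3-C2 each drop to a single bond.

The one group that differs is the aryl ring on C3. In the 4-fluorophenyl member, fluorine stands on the ring carbon opposite the point of attachment. In the 2-chlorophenyl member, chlorine stands on the ring carbon next to it. On both sides, this group sits directly on C3, an atom with two changing bonds, C5-C3 and C3-C2.

One definition serves both members: right-hand side less left-hand side, taken between the separate, relaxed molecules of the two sides; the structures of reactants and products were optimised once, in the gas phase, and both media use them; neither the kind of energy nor the level changes: each number is an electronic reaction energy at B3LYP-D3(BJ)/def2-SVP; a difference of 1.0 kcal/mol or less is too close to call; above that, the lower reaction energy is the more negative or less positive one.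

The 4-fluorophenyl member has a reaction energy of 16.6 kcal/mol in the gas phase, the 2-chlorophenyl member one of 15.8 kcal/mol: too close to call, the difference being 0.8 kcal/mol.

For the reaction energy in a conductor-like polarizable continuum model of acetonitrile the calculation returns 20.0 kcal/mol for the 4-fluorophenyl member and 18.6 kcal/mol for the 2-chlorophenyl member; the two differ by 1.4 kcal/mol, with the 2-chlorophenyl member the lower.

The difference, the 2-chlorophenyl member's reaction energy less the 4-fluorophenyl member's, is itself a reaction energy: that of a formal exchange, the 2-chlorophenyl member's reaction run forwards and the 4-fluorophenyl member's run backwards.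

The shifts from the gas phase to the conductor-like model of acetonitrile are +3.4 kcal/mol (the 4-fluorophenyl member) and +2.8 kcal/mol (the 2-chlorophenyl member); the difference between the two changes by 0.6 kcal/mol, from -0.8 kcal/mol to -1.4 kcal/mol.

For this class the count runs over 128 pairs, which draw on 92 reactions: a reaction energy shifts by 3.0 kcal/mol in the median, a difference by 0.4 kcal/mol (sizes only); eight in ten differences change by 0.7 kcal/mol at most; ranking is possible in the gas phase for 82 pairs: in the conductor-like model of acetonitrile the ranking comes out the same in 70, opposite in none, too close to call in 12; this pair is one of the pairs counted for the class.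

For a pair of the class that was not counted, take the difference as it stands in the gas phase and use that value in the conductor-like model of acetonitrile: eight pairs out of ten stay within 0.7 kcal/mol; the ranking is kept in 70 of 82 ranked pairs; for a single reaction energy the median shift is 3.0 kcal/mol: at least twice a difference's 0.4 kcal/mol; agreement between the two settings is counted; the accuracy of the continuum model is a separate matter.

In this pair the difference changes by 0.6 kcal/mol, within the rule's 0.7 kcal/mol; no ranking can be given in the gas phase; in the conductor-like model of acetonitrile the 2-chlorophenyl member is the lower.

How often such an estimate holds was counted on some computed cases of the class; for further cases it may hold less often.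

The gas-phase reaction energies are better taken from ωB97M-V/def2-TZVP, which on the same geometries gives +24.1 kcal/mol for the 4-fluorophenyl member and +23.3 kcal/mol for the 2-chlorophenyl member.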